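`C[C@@H:7]1[C:1](=O)[CH:6]=[C:5]1c1cccnc1`

A methyl group and one hydrogen sit on C7, and a pyridine ring sits on C5, attached at the ring carbon that has one carbon between it and the nitrogen: `C[C@@H:7]1[C:1](=O)[CH:6]=[C:5]1c1cccnc1>>C/[CH:7]=[C:5](\c1cccnc1)[CH:6]=[C:1]=O`. The step drawn here, read from left to right, is an electrocyclic ring opening of a cyclobutenone to a vinylketene. The reactant is a four-membered ring of C1, C6, C5 and C7. C1 carries the carbonyl oxygen, C6 carries one hydrogen and is joined to C5 by the ring double bond, and C7 is a stereocentre. The one bond that breaks is C1-C7, and the ring becomes an open chain. C5-C7 rises to a double bond, C1-C6 rises to a double bond, and C6-C5 drops to a single bond. C1, now bonded to C6 and oxygen alone, is the ketene carbon. C7 is no longer a stereocentre, and in the product as drawn its methyl group and the pyridine ring on C5 stand on one side of C5-C7. Each barrier stands above the reactant at its lowest located minimum; every barrier here is an electronic energy at B3LYP-D3(BJ)/def2-SVP; every structure stays as optimised in the gas phase; a solvent model changes the energy alone. The barrier of this step is 25.0 kcal/mol in the gas phase, 26.1 kcal/mol in a conductor-like polarizable continuum model of toluene: a change of +1.1 kcal/mol. In the class as counted, 919 steps, the same change of medium shifts the barrier by +0.8 kcal/mol in the median, and by +0.3 kcal/mol to +1.1 kcal/mol in eight of ten; this step belongs to those counted and lies at the upper edge of that span. For a further step that belongs to this class, add 0.8 kcal/mol to the value in the gas phase, and the result estimates that step's barrier in the conductor-like model of toluene, in most cases within 0.5 kcal/mol (so far does the span reach from its median); no error of a continuum model is in that margin, only the spread of the shift; at 0.5 kcal/mol the margin is over half of the median's 0.8 kcal/mol: the rule says which way the barrier shifts rather than how far. For the step at hand, 25.0 kcal/mol plus 0.8 kcal/mol gives 25.8 kcal/mol, while the conductor-like model of toluene gives 26.1 kcal/mol, so that 0.3 kcal/mol lies between the two, inside the margin; the barrier in the gas phase, left as it is, lies 1.1 kcal/mol from the value computed in the conductor-like model of toluene.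

How often such an estimate holds was counted on some computed cases of the class; for further cases it may hold less often.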